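`C=CC[N:5]=[N+:1]=[N-:7].FC(F)[C:8]#[CH:2]`

Student: Where on the path from the azide and the alkyne to the five-membered ring does the transition state lie, and do the two new bonds change together?

Tutor: Let us begin with the ring of five reacting atoms, N5, N1 and N7 from the azide chain and C8 and C2 from the alkyne, in the reaction as drawn: `C=CC[N:5]=[N+:1]=[N-:7].FC(F)[C:8]#[CH:2]>>C=CC[n:5]1[n:1][n:7][c:8](C(F)F)[cH:2]1`. The step drawn here, read from left to right, is a 1,3-dipolar cycloaddition of an azide to an alkyne.

Take the partners one at a time. In `C=CC[N:5]=[N+:1]=[N-:7]` the allyl group is bonded to N5, N5 is bonded to N1, and N1 is bonded to N7; N1 carries the formal positive charge and N7 the formal negative charge. In `[CH:2]#[C:8]C(F)F` C8 and C2 share the triple bond; C8 bears the difluoromethyl group and C2 bears a hydrogen.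

Now read the drawn product against these two. In `C=CC[n:5]1[cH:2][c:8](C(F)F)[n:7][n:1]1` N5 is bonded to C2 and N7 is bonded to C8, so a ring closes that runs through N1 on one side and through C2-C8 on the other. That makes two new bonds, N5-C2 and N7-C8, and as drawn no bond breaks. The allyl group stays on N5 and the difluoromethyl group stays on C8. Those two new bonds are what we follow from here, from the reactant end towards the product end.

Two conventions come with the numbers. What follows is electronic energy at B3LYP-D3(BJ)/def2-SVP in the gas phase, with each barrier counted from the complex of the two partners, wherever nothing else is named. By bond order is meant the Wiberg bond order in the IAO basis, by charge the IAO charge.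

Keep your eye on N5-C2 and N7-C8 at a point on the climb. 24% into the stretch of the path in which the bonds change, the electronic energy at B3LYP-D3(BJ)/def2-SVP in the gas phase stands at 16.5 kcal/mol above the complex of the two partners; N5-C2 is 2.22 Å long (bond order 0.23), N7-C8 is 2.29 Å long (0.20).

Where does the transition state lie? 30% of the stretch of the path in which the bonds change lies before the transition state. For that transition state the calculation gives a barrier of 16.9 kcal/mol in electronic energy above the complex of the two partners at B3LYP-D3(BJ)/def2-SVP in the gas phase, beside a barrier of 20.3 kcal/mol in electronic energy above the complex of the two partners at ωB97M-V/def2-TZVP//B3LYP-D3(BJ)/def2-SVP in the gas phase.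

How far have the forming bonds come there? At the transition state the two forming bonds stand, on average, at 21% of their change in bond order; under 40% counts as early and over 60% as late, so it is early; the per cent of the stretch measures something else, the place on the way.

Now your second question: do N5-C2 and N7-C8 change together, or one after the other? Along the path N5-C2 and N7-C8 change together. How do the two stand against each other at the transition state? N5-C2 and N7-C8 are about equally far along at the transition state. And where does each of them reach the midpoint of its change? N5-C2 reaches half of its change at 55% of the stretch of the path in which the bonds change, and N7-C8 reaches half of its change at 57% of that stretch. The path runs in one stage.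

Now read N5-C2 and N7-C8 once more, on the other side of the transition state. 73% into the stretch of the path in which the bonds change, the electronic energy at B3LYP-D3(BJ)/def2-SVP in the gas phase stands at 18.6 kcal/mol below the complex of the two partners; N5-C2 is 1.68 Å long (bond order 0.92), N7-C8 is 1.71 Å long (0.92). From the point at 73% of that stretch the energy has 55.5 kcal/mol yet to fall to the minimum at the product end of the path. The step as a whole has a -74.1 kcal/mol reaction energy in electronic energy between the minima at the two ends of the path at B3LYP-D3(BJ)/def2-SVP in the gas phase.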